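Student: To get from one side to the other of `O=[c:8]1[o:3][c:1](-c2cccc(C3OCCO3)c2)[n:9][s:4]1>>O=[C:8]=[O:3].c1cc(C2OCCO2)cc([C:1]#[N+:9][S-:4])c1`, C1-O3 and S4-C8 have to break, but what else changes in the drawing?

Tutor: C1-O3 and S4-C8 are both ring bonds. As drawn, from left to right, this step is a loss of carbon dioxide from a 1,3,4-oxathiazol-2-one to a nitrile sulfide. The reactant is a neutral ring of five atoms that runs C8, O3, C1, N9, S4 and back to C8, with two carbons and three different heteroatoms. Cutting C1-O3 and S4-C8 divides the ring into two parts: one part holds C8 and O3, the other holds C1, N9 and S4. No new bond joins two atoms that were apart on the reactant side, and the change on the product side lies in the bonds that remain between the atoms of each part. C8 carries a carbonyl oxygen outside the ring, and that oxygen and O3 become the two oxygens of carbon dioxide, where C8-O3 rises to a double bond. The other product is the nitrile sulfide, an open chain of C1, N9 and S4 in which C1-N9, drawn double in the ring, rises to a triple bond. In that chain N9 bears a formal positive charge and the end atom S4 a formal negative charge. C1 carries a benzene ring, and this ring has a dioxolane ring at its meta position, attached through the carbon between the two oxygens.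

Geometries, harmonic frequencies and energies are all computed at B3LYP-D3(BJ)/def2-SVP in the gas phase; throughout this class one molecule becomes two; for both reaction energies the reactant side's energy is taken off the product side's: a difference between the separate, relaxed molecules of the two sides; 298.15 K, every species an ideal gas at 1 atm. The electronic reaction energy of this step, 14.4 kcal/mol, becomes 0.7 kcal/mol in free energy: the correction amounts to -13.7 kcal/mol. By itself the entropy term is -12.4 kcal/mol: each of the two products has translation and rotation of its own, where the one reactant had a single share; zero-point energy and thermal enthalpy make up the other -1.3 kcal/mol of the correction. Over all 8,144 computed steps in which one molecule becomes two, whatever their class, none larger than 24 non-hydrogen atoms, the correction has a median of -15.1 kcal/mol, and four in five lie between -17.1 kcal/mol and -13.3 kcal/mol; for a similar step of a class not counted here: take 15.1 kcal/mol off its electronic reaction energy; margin 2.0 kcal/mol. That margin comes from the steps counted, most of which lose a small molecule, and does not hold for every class: many steps that split a molecule take off about 18 kcal/mol. Within the class, over 261 counted steps, the correction has its median at -14.0 kcal/mol; -14.4 kcal/mol to -13.8 kcal/mol holds four of five; this step lies over that range. The finer rule puts the reaction energy in free energy of a further step of the class at its electronic reaction energy less 14.0 kcal/mol, margin 0.4 kcal/mol, that range's farthest reach from its median; such a margin covers the correction alone and says nothing of how accurate either reaction energy is. Worked on this step, the rule by the count of molecules gives -0.7 kcal/mol; computed: 0.7 kcal/mol; 1.4 kcal/mol apart, inside the count's margin of 2.0 kcal/mol. The class's rule, worked likewise: 14.4 kcal/mol less 14.0 kcal/mol gives 0.4 kcal/mol, 0.3 kcal/mol from the computed 0.7 kcal/mol, inside the class's margin of 0.4 kcal/mol; here the class's rule comes nearer; since the class's margin is the longer side of the class's range, a step beyond the end nearer the median can still lie inside that margin.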